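`CC(=O)C[S:3]C.CO[CH2:9][Br:1]`

The forecaster thought of the methoxy group on C9 the moment it saw `CC(=O)C[S:3]C.CO[CH2:9][Br:1]>>CO[CH2:9][S@@+:3](C)CC(C)=O.[Br-:1]`. As drawn, from left to right, this step is a bimolecular alkylation of a sulfide by an alkyl halide to a sulfonium salt. Partner A is `C[S:3]CC(C)=O`, which bears S3, and partner B is `CO[CH2:9][Br:1]`, which bears Br1 and C9. Read the drawing with me before you go on. S3 carries a methyl group and a methylene group that leads on to a ketone. C9 carries the methoxy oxygen and Br1. In this one step S3-C9 forms and C9-Br1 breaks, and you are left with a sulfonium cation and a bromide anion.

What did the forecaster make of that oxygen? It reasoned that an oxygen lone pair beside C9 would stabilise positive charge building up on that carbon. The forecaster concluded that the bromide should behave as an activated alkylating agent. It pictured a somewhat dissociative transition state with C9 flattening toward a trigonal arrangement. The forecaster argued that such a transition state should sit lower in energy than that of an unactivated primary bromide. And where on the path should it lie? The forecaster reasoned that the step should run downhill from the complex, and it concluded that this and the methoxy group would put the transition state on the early side. One would then expect the forming sulfur-carbon bond to be long and the breaking carbon-bromine bond to be only moderately stretched.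

Now put the forecast aside and turn to the calculation. Take the two molecules as they stand before they meet. Partner A has the HOMO of partner A at -6.5 eV at B3LYP-D3(BJ)/ma-def2-SVP (with p functions on hydrogen) and the LUMO of partner A at -1.2 eV at B3LYP-D3(BJ)/ma-def2-SVP (with p functions on hydrogen). Partner B has the HOMO of partner B at -7.7 eV at B3LYP-D3(BJ)/ma-def2-SVP (with p functions on hydrogen) and the LUMO of partner B at -0.9 eV at B3LYP-D3(BJ)/ma-def2-SVP (with p functions on hydrogen). Which pairing of these orbitals has the narrower gap? The gap from the HOMO of partner A to the LUMO of partner B at B3LYP-D3(BJ)/ma-def2-SVP (with p functions on hydrogen), 5.6 eV, is smaller than the gap from the HOMO of partner B to the LUMO of partner A at B3LYP-D3(BJ)/ma-def2-SVP (with p functions on hydrogen), 6.5 eV.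

From the orbitals we go to the geometry, and you should begin with the bond that must break. The path opens with a C9-Br1 distance of 2.07 Å at the reactant end of the path. Next comes a C9-Br1 distance of 2.92 Å at the transition state, and the forecast of 2.60 Å for C9-Br1 is 0.32 Å shorter than the calculated value.

What separates S3 from C9? The finished bond comes to an S3-C9 distance of 1.91 Å at the product end of the path, and the incoming sulfur sits at an S3-C9 distance of 2.56 Å at the transition state. The forecast of 2.60 Å for S3-C9 is 0.04 Å longer than the calculated value and counts as a hit.

You now have the shape, so you can ask what it costs. Here we need a convention for the energies: what follows is electronic energy at ωB97M-V/def2-TZVP on geometries from B3LYP-D3(BJ)/ma-def2-SVP (with p functions on hydrogen) in a conductor-like polarizable continuum model of acetonitrile wherever nothing else is named, with each barrier counted from the complex of the two partners; the geometries were optimised in that medium too. What does each partner pay to reach that shape? The electronic distortion energy of partner B at B3LYP-D3(BJ)/ma-def2-SVP (with p functions on hydrogen) in a conductor-like polarizable continuum model of acetonitrile, 15.5 kcal/mol, is larger than that of partner A, 0.5 kcal/mol. Against that cost stands an electronic interaction energy of -11.8 kcal/mol between the two distorted partners at the transition state at B3LYP-D3(BJ)/ma-def2-SVP (with p functions on hydrogen) in a conductor-like polarizable continuum model of acetonitrile.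

How high is the climb, then? Two heights belong here, and you should keep their starting points apart. The calculation arrives at a barrier of 4.3 kcal/mol in electronic energy above the separated molecules at B3LYP-D3(BJ)/ma-def2-SVP (with p functions on hydrogen) in a conductor-like polarizable continuum model of acetonitrile. The second height is a barrier of 12.4 kcal/mol in electronic energy above the complex of the two partners at ωB97M-V/def2-TZVP//B3LYP-D3(BJ)/ma-def2-SVP (with p functions on hydrogen) in a conductor-like polarizable continuum model of acetonitrile. The blind forecast of 12.0 kcal/mol for the barrier in electronic energy above the complex of the two partners at ωB97M-V/def2-TZVP//B3LYP-D3(BJ)/ma-def2-SVP (with p functions on hydrogen) in a conductor-like polarizable continuum model of acetonitrile lies 0.4 kcal/mol under the calculated value and counts as a hit.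

One question is left, and it concerns the electrons and the bonds at the top of that climb. We need one more convention for it: by bond order is meant the Wiberg bond order in the IAO basis, by charge the IAO charge, at B3LYP-D3(BJ)/ma-def2-SVP (with p functions on hydrogen). Look at the leaving atom, and you find -0.24 e on Br1 at the reactant end of the path and -0.85 e on Br1 at the transition state. Now look at the attacking atom, which has 0.08 e on S3 at the reactant end of the path and 0.26 e on S3 at the transition state. What does that come to for each molecule as a whole? Partner A has given up 0.28 e of charge at the transition state, and partner B has taken up 0.28 e of charge at the transition state.

Turn from charge to the bonds themselves. The structure has S3-C9 with a bond order of 0.33 at the transition state and C9-Br1 with a bond order of 0.18. S3-C9 has made 37% of its change in bond order, and C9-Br1 has made 80% of its change in bond order. C9-Br1 is further along than S3-C9 at the transition state. The two forming and breaking bonds have made 59% of their change in bond order on average at the transition state. The pair of bonds comes with a synchronicity of 0.64 at the transition state.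

So where on the path does this structure stand? The blind forecast that the transition state would be early does not hold: the transition state is central.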